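Look at `Clc1cccc(-[c:4]2cc[c:1]([O:6][CH2:2][CH:3]=[CH2:11])[cH:9][cH:10]2)c1>>Clc1cccc([C:4]2=[CH:10][C@H:9]([CH2:11][CH:3]=[CH2:2])[C:1](=[O:6])C=C2)c1`: the bond to make is C9-C11 and the bond to break is O6-C2. In the reactant the allyl chain is tied to the ring through O6, with C2 as the methylene next to oxygen, C3 as the middle carbon and C11 as the terminal alkene carbon. C1 is the ring carbon that bears O6, C9 is its neighbour with a hydrogen, C10 comes next, and C4, para to C1, carries the chlorophenyl group.

Walk round from O6 and the bookkeeping closes on itself: O6-C2 breaks, C2-C3 rises to a double bond, C3-C11 drops to a single bond, C9-C11 forms, C9-C1 drops to a single bond, and C1-O6 rises to a double bond. That walk counts bonds and gives no timing. Two changes stand outside the loop: C9-C10 drops to a single bond and C10-C4 rises to a double bond. At the saddle point six of the eight labelled atoms, C1, O6, C2, C3, C11 and C9, form a ring with the shape of a boat, and C10 and C4 stay outside it.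

What comes out is a ketone at C1, in a six-membered ring that is a benzene ring no longer. C9 now holds its hydrogen and the new chain, so it is a tetrahedral carbon, and the drawn product has one configuration there. The chain is turned end for end: C11 is the carbon on the ring, and C2 is the methylene at the open end of the alkene. The two unlabelled ring carbons between C1 and C4 are joined by a double bond in the product as drawn. No hydrogen changes place in this step, and the chlorophenyl group rides along on C4.

No structure was relaxed in a solvent: each number there rests on single points at the gas-phase geometries and is set against the gas phase; energies are electronic, at B3LYP-D3(BJ)/def2-SVP, the barrier counted from the minimum at the reactant end of the path; 0.5 kcal/mol or less counts as about the same. The calculation gives the step a barrier of 37.5 kcal/mol in the gas phase. In the conductor-like model acetonitrile lowers the barrier by 2.2 kcal/mol and toluene lowers it by 1.1 kcal/mol. The outer ring carries its chlorine meta to the bond to C4. In SMD acetonitrile lowers the barrier by 1.6 kcal/mol and toluene lowers it by 0.8 kcal/mol. Between the conductor-like model and SMD the barrier differs most for acetonitrile: by 0.6 kcal/mol, SMD's being the higher. The charges are IAO charges. The labelled atoms are C1, C9, C10 and C4 of the ring that carries the oxygen, O6 itself, and C2, C3 and C11 of the allyl chain; at them C9-C11 forms, O6-C2 breaks, C1-O6, C2-C3 and C10-C4 rise to double bonds, and C9-C1, C3-C11 and C9-C10 drop to single bonds. Signs aside, the labelled atoms bear 0.20 e more charge at the transition state than at the reactant end of the path. Take 100 steps computed alike whose labelled atoms bear over 0.10 e more charge, signs aside, at the transition state: acetonitrile in the conductor-like model lowers the barrier in 64 of them, leaves it about the same in 20 and raises it in 16; this step is among the 64 with the lower barrier; in SMD acetonitrile lowers this step's barrier.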